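`C=C/[CH:5]=[C:9](C)\[CH:1]=[CH:3]/[CH3:7]>>C=C[CH2:5]/[C:9](C)=[CH:1]\[CH:3]=[CH2:7]`

`C=C/[CH:5]=[C:9](c1ccc(C(F)(F)F)cc1)\[CH:1]=[CH:3]/[CH3:7]>>C=C[CH2:5]/[C:9](c1ccc(C(F)(F)F)cc1)=[CH:1]\[CH:3]=[CH2:7]`

The pair shown is made of two reactions of a single class: from left to right as drawn, a [1,5]-sigmatropic hydrogen shift each time.

One change between the two drawings: the group on C9 is methyl in the methyl member and 4-(trifluoromethyl)phenyl in the 4-(trifluoromethyl)phenyl member. The named atoms and their bond changes are the same in both reactions.

Left-hand side: an open chain of seven carbons. One end is a vinyl group on C5. The other end is C7, a terminal carbon with three hydrogens, H7 among them. Right-hand side: the same chain, with the former H7 on C5, which now has two hydrogens, and C7 as a methylene end.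

New on the right is the H7-C5 bond. Gone is the H7-C7 bond. Along the chain, C1-C9 rises to a double bond and C7-C3 rises to a double bond. C9-C5 drops to a single bond and C3-C1 drops to a single bond.

Where the group sits: on C9 on both sides of each reaction, and C9 is itself an atom whose bonds change, lying between C5 and C1. In the methyl member, the methyl carbon is joined straight to C9. In the 4-(trifluoromethyl)phenyl member, a ring carbon is joined to C9. The trifluoromethyl group stands further off, on the ring position para to that carbon.

Lower means further towards the negative; at 1.0 kcal/mol or less apart, two reaction energies are too close to call; the reaction energies compared come from the single level B3LYP-D3(BJ)/def2-SVP, for the gas phase; structures are not part of the comparison: reactants and products are those of B3LYP-D3(BJ)/def2-SVP, and so are the harmonic frequencies; right-hand side less left-hand side, taken between the reactant and the product, each at its lowest located minimum: that is either member's reaction energy; a molecule's zero-point-corrected energy takes in, beside the electronic energy, the energy that its harmonic vibrations keep at absolute zero.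

In electronic energy, 3.5 kcal/mol is computed as the reaction energy of the methyl member, 5.4 kcal/mol as that of the 4-(trifluoromethyl)phenyl member; the difference comes to 1.9 kcal/mol, and the lower value belongs to the methyl member.

For the reaction energy in the zero-point-corrected energy the calculation returns 3.2 kcal/mol for the methyl member and 5.5 kcal/mol for the 4-(trifluoromethyl)phenyl member; the methyl member's reaction energy is the lower of the two, by 2.3 kcal/mol.

Run the 4-(trifluoromethyl)phenyl member's reaction forwards and the methyl member's backwards, on paper: the energy of that exchange is the 4-(trifluoromethyl)phenyl member's reaction energy less the methyl member's.

On going from electronic energy to the zero-point-corrected energy the reaction energy of the methyl member shifts by -0.3 kcal/mol, the one of the 4-(trifluoromethyl)phenyl member by +0.1 kcal/mol; the difference reads +1.9 kcal/mol in electronic energy and +2.3 kcal/mol in the zero-point-corrected energy and so changes by 0.4 kcal/mol.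

Within the class (146 counted pairs from 105 reactions), the median shift of a reaction energy is 0.2 kcal/mol in size, the median change of a difference 0.1 kcal/mol; eight in ten differences change by 0.2 kcal/mol or less; ranking is possible in electronic energy for 81 pairs: in the zero-point-corrected energy the ranking comes out the same in 74, opposite in none, too close to call in 7; this pair is part of that count.

Given a further pair from this class, take the difference in the zero-point-corrected energy to be its value in electronic energy: within 0.2 kcal/mol of that value eight times out of ten; in 74 of the 81 ranked pairs the lower member stays the same; single reaction energies are shifted at least twice as much, 0.2 kcal/mol against 0.1 kcal/mol in the median; what is measured is the change of the kind of energy, not the error of the harmonic treatment.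

Held against that rule, this pair's difference changes by 0.4 kcal/mol, outside the rule's 0.2 kcal/mol; the ranking is the same both times: the methyl member lies lower in electronic energy and in the zero-point-corrected energy.

How often such an estimate holds was counted on some computed cases of the class; for further cases it may hold less often.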